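`Fc1ccc([N:1]=[N+:2]=[N-:6])cc1.N#CC[CH:9]=[CH2:3]`

The one position that varies here is the group on N1, the end of a chain of three nitrogen atoms, and nine groups are tried there: 4-fluorophenyl, 2-chlorophenyl, 4-chlorophenyl, pentafluorophenyl, tert-butyl, trimethylsilyl, 3-chlorophenyl, isopropyl and 3-fluorophenyl. One partner serves all nine: `C=CCC#N`, an alkene that carries a short chain ending in a cyano group.

What do the nine share? The 4-fluorophenyl member, as drawn, stands for them all: `Fc1ccc([N:1]=[N+:2]=[N-:6])cc1.N#CC[CH:9]=[CH2:3]>>N#CC[C@H:9]1[N:6]=[N:2][N:1](c2ccc(F)cc2)[CH2:3]1`. The chain N1, N2, N6 meets the two alkene carbons, N1-C3 forms and N6-C9 forms. In the same step C3-C9 drops to a single bond, and N1-N2 drops to a single bond. C3 is the methylene end of the alkene, and C9 keeps the chain with the cyano group. At the transition state the reacting atoms form a ring of five atoms.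

What differs, and where does it sit? The varied group is bonded directly to N1, one of the two nitrogen atoms that take a new bond. N6, at the other end of the chain, bears no group in any member. The atom bonded to N1 divides the members into three sets. Six carry a ring carbon there, as in `[N-:6]=[N+:2]=[N:1]c1ccccc1Cl` and `[N-:6]=[N+:2]=[N:1]c1c(F)c(F)c(F)c(F)c1F`. Among these six, the halogen stands on the neighbouring ring carbon in the 2-chlorophenyl member, one carbon away from that in the 3-chlorophenyl and 3-fluorophenyl members, and opposite N1 in the 4-chlorophenyl and 4-fluorophenyl members. The pentafluorophenyl ring has fluorine on every other ring carbon. Two members carry a saturated carbon on N1, `CC(C)(C)N=[N+]=[N-]` and `CC(C)N=[N+]=[N-]`. One carries silicon, `C[Si](C)(C)N=[N+]=[N-]`.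

Two questions are open: how high is the barrier for each group, and which other quantity changes along with it?

The barriers come first. The setting, unless another is named: electronic energy, ωB97M-V/def2-TZVP//B3LYP-D3(BJ)/def2-SVP, the gas phase, with a barrier measured from the separated molecules. Beginning with two of the halogen rings, the calculation has it that the barrier in electronic energy above the separated molecules at ωB97M-V/def2-TZVP//B3LYP-D3(BJ)/def2-SVP in the gas phase for the 4-fluorophenyl member, 17.8 kcal/mol, and that for the 2-chlorophenyl member, 16.9 kcal/mol, are about the same. For the ring with fluorine on every other carbon, the barrier in electronic energy above the separated molecules at ωB97M-V/def2-TZVP//B3LYP-D3(BJ)/def2-SVP in the gas phase for the pentafluorophenyl member, 15.9 kcal/mol, is lower than that for the 4-chlorophenyl member, 17.9 kcal/mol. A saturated carbon and a ring carbon on N1 stand side by side in the next pair: the barrier in electronic energy above the separated molecules at ωB97M-V/def2-TZVP//B3LYP-D3(BJ)/def2-SVP in the gas phase for the isopropyl member, 17.4 kcal/mol, and that for the 3-fluorophenyl member, 18.4 kcal/mol, are about the same. The 3-chlorophenyl member comes out with an 18.3 kcal/mol barrier in electronic energy above the separated molecules at ωB97M-V/def2-TZVP//B3LYP-D3(BJ)/def2-SVP in the gas phase for the 3-chlorophenyl member. The tert-butyl member has a 17.5 kcal/mol barrier in electronic energy above the separated molecules at ωB97M-V/def2-TZVP//B3LYP-D3(BJ)/def2-SVP in the gas phase for the tert-butyl member. With silicon on N1 the set is complete: the highest barrier in electronic energy above the separated molecules at ωB97M-V/def2-TZVP//B3LYP-D3(BJ)/def2-SVP in the gas phase in the series is 19.7 kcal/mol, for the trimethylsilyl member. The series as a whole shows a range of 3.8 kcal/mol between the lowest and the highest value of the barrier in electronic energy above the separated molecules at ωB97M-V/def2-TZVP//B3LYP-D3(BJ)/def2-SVP in the gas phase in the series.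

The first candidate is the energy of the whole reaction, from the two molecules to the ring. Computed for each group, the values run as follows, in rising order of the reaction energy in electronic energy between the separate, relaxed molecules of the two sides at ωB97M-V/def2-TZVP//B3LYP-D3(BJ)/def2-SVP in the gas phase: the 2-chlorophenyl member, -32.8 kcal/mol; the 3-chlorophenyl member, -31.4 kcal/mol, and the 3-fluorophenyl member, -31.4 kcal/mol, and the 4-chlorophenyl member, -31.3 kcal/mol, and the isopropyl member, -31.3 kcal/mol, and the 4-fluorophenyl member, -31.0 kcal/mol, and the tert-butyl member, -30.6 kcal/mol, and the pentafluorophenyl member, -30.4 kcal/mol, about the same; the trimethylsilyl member, -25.2 kcal/mol. Does the reaction energy go along with the barrier here?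

Among the nine members, in every pair that differs in both, the lower barrier in electronic energy above the separated molecules at ωB97M-V/def2-TZVP//B3LYP-D3(BJ)/def2-SVP in the gas phase goes with the lower reaction energy between the separate, relaxed molecules of the two sides; in six further pairs the barrier differs though the reaction energy does not.

Attention passes to the transition state itself. Charges are IAO charges and bond orders are Wiberg bond orders in the IAO basis, at B3LYP-D3(BJ)/def2-SVP. How long is N1-C3 there in each member? Across the series, in rising order of the length of N1-C3 at the transition state: the trimethylsilyl member, 2.07 Å; the 2-chlorophenyl member, 2.11 Å, and the isopropyl member, 2.11 Å, and the pentafluorophenyl member, 2.12 Å, and the tert-butyl member, 2.12 Å, and the 3-chlorophenyl member, 2.13 Å, and the 3-fluorophenyl member, 2.13 Å, and the 4-chlorophenyl member, 2.13 Å, and the 4-fluorophenyl member, 2.13 Å, about the same. The second new bond enters for three members. N1-C3 at the transition state of the trimethylsilyl member, 2.07 Å, is shorter than N6-C9, 2.11 Å. N1-C3 at the transition state of the isopropyl member, 2.11 Å, is shorter than N6-C9, 2.16 Å. N1-C3 at the transition state of the 2-chlorophenyl member, 2.11 Å, and N6-C9, 2.11 Å, are about the same.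

Does a gap in length mean a gap in the progress of the two bonds? N1-C3 and N6-C9 are about equally far along at the transition state of the trimethylsilyl member, and at the transition state of the isopropyl member, N1-C3 and N6-C9 are about equally far along. Where on the path do the saddle points stand? The transition state of the trimethylsilyl member is central, and the transition state of the pentafluorophenyl member is early.

Now the charges, on the two nitrogen atoms that take the new bonds. N6 is the place to start, and in rising order of the charge on N6 at the transition state: the trimethylsilyl member, -0.21 e, and the isopropyl member, -0.20 e, and the tert-butyl member, -0.20 e, about the same; the 2-chlorophenyl member, -0.17 e, and the 4-chlorophenyl member, -0.17 e, and the 4-fluorophenyl member, -0.17 e, and the 3-chlorophenyl member, -0.16 e, and the 3-fluorophenyl member, -0.16 e, and the pentafluorophenyl member, -0.15 e, about the same. Does the charge on N6 go along with the barrier here?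

Among the nine members, in every pair that differs in both, the lower barrier in electronic energy above the separated molecules at ωB97M-V/def2-TZVP//B3LYP-D3(BJ)/def2-SVP in the gas phase goes with the less negative charge on N6 at the transition state; in eight further pairs the barrier differs though that charge does not.

N1, the atom that bears the varied group, comes next. The set with silicon and saturated carbon shows a charge of -0.42 e on N1 at the transition state of the trimethylsilyl member, a charge of -0.20 e on N1 at the transition state of the tert-butyl member and a charge of -0.19 e on N1 at the transition state of the isopropyl member. Three of the ring members show a charge of -0.16 e on N1 at the transition state of the pentafluorophenyl member, a charge of -0.17 e on N1 at the transition state of the 2-chlorophenyl member and a charge of -0.17 e on N1 at the transition state of the 4-fluorophenyl member. The remaining three show a charge of -0.17 e on N1 at the transition state of the 4-chlorophenyl member, a charge of -0.17 e on N1 at the transition state of the 3-fluorophenyl member and a charge of -0.17 e on N1 at the transition state of the 3-chlorophenyl member. Does the charge on N1 go along with the barrier here?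

Among the nine members, in every pair that differs in both, the lower barrier in electronic energy above the separated molecules at ωB97M-V/def2-TZVP//B3LYP-D3(BJ)/def2-SVP in the gas phase goes with the less negative charge on N1 at the transition state; in six further pairs the barrier differs though that charge does not.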